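The bonds to be made and broken are read off this scheme, by their atom labels: `C/[N+:4]([CH2-:5])=[CH:8]\C#N.C[C:1](C=O)=[CH2:6]>>C[N:4]1[CH2:5][CH2:6][C@@:1](C)(C=O)[C@H:8]1C#N`. The step drawn here, read from left to right, is a 1,3-dipolar cycloaddition of an azomethine ylide to an alkene. Two bonds form: C8-C1 and C5-C6. Both are new bonds between carbons, and each joins one end of the ylide to one end of the alkene. In the alkene, C1 and C6 share a double bond, and C1-C6 drops to a single bond in the same step, as does the ylide's N4-C8 double bond. No bond comes apart outright.

The ylide is a chain of three atoms: C5, N4 and C8. N4 sits in the middle and carries the positive charge, a methyl group and the double bond of the ylide. C5 is a methylene end, singly bonded to N4, and it carries the negative charge. C8 stands at the other end of the chain and bears one hydrogen and the cyano group. In the alkene, C6 is a methylene end with nothing else on it, while C1 bears a methyl group and a formyl group. The two methylene ends pair up, C5 with C6, and the two substituted ends pair up, C8 with C1. The transition state of this step has the endo shape, with the formyl group's carbonyl s-cis to the C1-C6 double bond.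

The product is a pyrrolidine, a five-membered ring of N4, C5, C6, C1 and C8, with no formal charge on N4 or C5. C1 now bears its methyl and formyl groups on a quaternary carbon, and C1 and C8 are both stereocentres, each drawn with a defined configuration.

Both barriers are electronic energies in the gas phase, counted from the complex of the two partners, on geometries from B3LYP-D3(BJ)/def2-SVP. The barriers here count from the complex to which the two molecules first bind: at B3LYP-D3(BJ)/def2-SVP it lies 8.1 kcal/mol below them, and from them the barrier would read -6.8 kcal/mol, a negative number. Keep basis-set superposition in mind: with a double-zeta basis, partners that sit close use each other's basis functions, so the complex and the saddle point both come out a few kcal/mol too low relative to the separated molecules. At B3LYP-D3(BJ)/def2-SVP this step's barrier is 1.3 kcal/mol, at B3LYP-D3(BJ)/def2-TZVP 2.4 kcal/mol: a move by +1.1 kcal/mol. Its class, 308 steps computed alike, has a median of +1.4 kcal/mol for that change, with eight of ten from +0.8 kcal/mol to +1.9 kcal/mol: this step lies inside that span. For a next step of this class computed alike: add the class's median to the barrier at B3LYP-D3(BJ)/def2-SVP and allow for 0.6 kcal/mol: in eight of ten or more of these steps the sum lay that near the barrier at B3LYP-D3(BJ)/def2-TZVP. On this step itself 1.3 kcal/mol with the median added gives 2.7 kcal/mol, 0.3 kcal/mol from the 2.4 kcal/mol at B3LYP-D3(BJ)/def2-TZVP: within that allowance; without the median added the miss is 1.1 kcal/mol; this step is itself among the 308 steps counted.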